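In `C[N+:4](C)([CH2:7][CH3:8])[CH-:6][c:1]1cccc(C#N)c1>>[CH2:8]=[CH2:7].C[N:4](C)[CH2:6][c:1]1cccc(C#N)c1`, H8-C6 forms, H8-C8 breaks and C7-N4 breaks. As drawn, from left to right, this step is an alpha',beta elimination of a free ammonium ylide over five centres, the ylide carbon taking the beta hydrogen, giving an alkene and a tertiary amine. The reactant is one molecule with opposite formal charges on neighbouring atoms: N4 carries the positive charge and C6 the negative charge. N4 bears two methyl groups, the ethyl chain of C7 and C8, and C6. C7 is the methylene carbon attached to N4, and C8 is the methyl carbon at the end of the chain, with H8 among its three hydrogens. C6 holds one hydrogen and is joined to C1 of a benzene ring, on which a cyano group stands meta to C1. H8 passes from C8 to C6, which becomes a methylene carbon between N4 and C1. N4 ends as a neutral nitrogen with two methyl groups and C6 as its substituents. C8-C7 rises to a double bond, and these two carbons make up ethene. A solvent model enters by single points alone, on the geometries optimised in the gas phase; the level is B3LYP-D3(BJ)/def2-SVP throughout, and the kind of energy is electronic; each barrier stands above the reactant at its lowest located minimum. This step's barrier is 18.7 kcal/mol in a conductor-like polarizable continuum model of acetonitrile and 20.2 kcal/mol in the SMD (solvation model based on density) continuum model of acetonitrile; that makes a shift of +1.5 kcal/mol. Across the 35 steps counted in this class, the median of the shifts is +1.5 kcal/mol, and +1.0 kcal/mol to +1.7 kcal/mol is the span of eight in ten; this step, itself counted, lies within that span. Should a further step of the class come up, its barrier in the conductor-like model of acetonitrile plus 1.5 kcal/mol stands for the one in the SMD model of acetonitrile; the margin on that is 0.5 kcal/mol (so far does the span reach from its median); such a margin leaves each model's own error aside. Put to this step, the rule gives 18.7 kcal/mol plus 1.5 kcal/mol, or 20.2 kcal/mol: to the tenth the barrier computed in the SMD model of acetonitrile; the barrier in the conductor-like model of acetonitrile, left as it is, lies 1.5 kcal/mol from the value computed in the SMD model of acetonitrile. On the same geometries the more reliable ωB97M-V/def2-TZVP puts this step's gas-phase barrier 9.5 kcal/mol higher than B3LYP-D3(BJ)/def2-SVP does.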